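`C[N+:8]([B-:9](F)(F)[CH2:7][C:4](c1ccccc1Cl)=[CH2:3])=[CH2:2]>>C[N:8]([B:9](F)F)[CH2:2][CH2:3][C:4](c1ccccc1Cl)=[CH2:7]`

`C[N+:8]([B-:9](F)(F)[CH2:7][C:4](c1c(F)c(F)c(F)c(F)c1F)=[CH2:3])=[CH2:2]>>C[N:8]([B:9](F)F)[CH2:2][CH2:3][C:4](c1c(F)c(F)c(F)c(F)c1F)=[CH2:7]`

Each of the two reactions drawn here, read from left to right, is a transfer of the allyl group from boron to the imine carbon within the adduct of an allylborane with an imine, over a ring of six, giving an aminoborane.

Both reactions share the same frame. In each reactant the nitrogen N8 carries a methyl group, is double-bonded to the methylene carbon C2 and is bonded to the boron B9; N8 bears the positive formal charge and B9 the negative one. B9 also carries two fluorines and the allyl group, attached through its methylene carbon C7. C7 is bonded to C4, and C4 is double-bonded to the terminal methylene carbon C3. In both the 2-chlorophenyl member and the pentafluorophenyl member, the C3-C2 bond forms and the C7-B9 bond breaks. C4-C7 rises to a double bond, C3-C4 drops to a single bond, and N8-C2 drops to a single bond.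

The one change sits on C4. The 2-chlorophenyl member has a benzene ring there with one chlorine, on the ring carbon next to the point of attachment. The pentafluorophenyl member has a benzene ring there with fluorine on each of the five remaining ring carbons. C4 itself forms and breaks no bond; it stands next to C3 and C7, the two allyl carbons that do. Each product is a neutral aminoborane: N8 bears the methyl group and the boron with its two fluorines, and a chain runs from N8 through C2 and C3 to C4, which keeps its ring and ends in the methylene carbon C7.

A gap is called only where it is larger than 1.0 kcal/mol; for either member a barrier is the height above the reactant at its lowest located minimum; the geometries come from B3LYP-D3(BJ)/def2-SVP for both levels; the kind of energy and the medium stay the same throughout: electronic energy, in the gas phase.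

The 2-chlorophenyl member comes to a barrier of 5.3 kcal/mol at B3LYP/def2-SVP, the pentafluorophenyl member to one of 8.6 kcal/mol; between the two lies a gap of 3.3 kcal/mol, the 2-chlorophenyl member being the lower.

For the 2-chlorophenyl member the barrier at B3LYP-D3(BJ)/def2-SVP is 6.2 kcal/mol, for the pentafluorophenyl member it is 7.1 kcal/mol; the gap, 0.9 kcal/mol, is too close to call.

From B3LYP/def2-SVP to B3LYP-D3(BJ)/def2-SVP the 2-chlorophenyl member's barrier moves by +0.9 kcal/mol and the pentafluorophenyl member's by -1.5 kcal/mol: the gap (the pentafluorophenyl member's barrier less the 2-chlorophenyl member's) goes from +3.3 kcal/mol to +0.9 kcal/mol and so moves by 2.4 kcal/mol.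

Among 101 counted pairs that 97 reactions of the class form, a gap moves by 0.3 kcal/mol in the median where a barrier moves by 1.5 kcal/mol (sizes alone), and by 1.1 kcal/mol or less in eight pairs of ten; counted over the 73 pairs whose gap is called at B3LYP/def2-SVP: the same order at B3LYP-D3(BJ)/def2-SVP in 64, the other order in none, too close to call in 9; this pair is among those counted.

With a further pair of the class in view, the gap at B3LYP/def2-SVP carries over to B3LYP-D3(BJ)/def2-SVP as it is, within 1.1 kcal/mol in eight cases of ten; the barriers themselves move at least twice as far: 1.5 kcal/mol in the median against 0.3 kcal/mol; none of these numbers says how accurate either level is.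

This pair's gap moves by 2.4 kcal/mol, beyond the allowance of 1.1 kcal/mol; and the order that is called at B3LYP/def2-SVP cannot be called at B3LYP-D3(BJ)/def2-SVP.

How often such an estimate holds was counted on some computed cases of the class; for further cases it may hold less often.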